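`[NH:1]=[CH2:4].NN[NH:5][C:8](N)=O`

With C4-N5 and N1-C8 to be made and N5-C8 to be broken in `[NH:1]=[CH2:4].NN[NH:5][C:8](N)=O>>NN[NH:5][CH2:4][NH:1][C:8](N)=O`, how high is the barrier of this step, and what margin belongs on a further step of its class? A class here gathers steps in which the same bonds change; in this step two carbon-nitrogen bonds form, a carbon-nitrogen bond breaks and a carbon-nitrogen double bond becomes a single bond; its fellow members are steps that start from two molecules, from a public data set, recomputed here. The class takes in which changing bonds share an atom and leaves out all else in a structure; in size the members go up to 10 non-hydrogen atoms. One molecule is an imine of two non-hydrogen atoms: C4 is a methylene carbon, joined by a double bond to N1, which bears one hydrogen. The other molecule is an open chain of three nitrogens that ends in a carbonyl carbon. An amino group opens the chain, the middle nitrogen bears one hydrogen, and N5, with one hydrogen of its own, is bonded to C8. C8 carries the carbonyl oxygen and a further amino group. The new bond C4-N5 joins the methylene carbon to the chain, the new bond N1-C8 joins the imine nitrogen to the carbonyl carbon, and N5-C8 breaks, which parts that carbon from the chain. C4-N1 drops to a single bond. At the saddle point C4, N1, C8 and N5 stand in a ring of four atoms. The product is one open chain with C4 as a methylene link between N5 and N1, and N1 now bears the carbonyl group. The two barriers told here count from the separated molecules; in this class two molecules meet at the saddle point; all at B3LYP-D3(BJ)/def2-SVP in the gas phase, the geometries and harmonic frequencies too. Zero-point energy is what a molecule's vibrations keep at absolute zero; a barrier takes in its change from starting point to saddle point. This step's barrier is 37.0 kcal/mol in electronic energy and 38.9 kcal/mol with zero-point energy: a correction of +1.9 kcal/mol. In the 102 steps counted for this class the median correction is +1.2 kcal/mol, four in five from +0.1 kcal/mol to +1.9 kcal/mol; this step's correction lies at the upper end of that range. With 1.2 kcal/mol added, the electronic barrier met the barrier with zero-point energy within 1.1 kcal/mol in at least four of five counted steps; the same serves for a further step of the class. 37.0 kcal/mol plus 1.2 kcal/mol makes 38.2 kcal/mol; computed: 38.9 kcal/mol; the gap, 0.7 kcal/mol, lies inside the margin.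

How often such an estimate holds was counted on some computed cases of the class; for further cases it may hold less often.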